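`C[C:3](OO)([OH:9])[CH:6](C)C`

C3 of `C[C:3](OO)([OH:9])[CH:6](C)C` bears a methyl group, a hydroperoxy group and the hydroxyl oxygen O9 with its hydrogen H9. Its fourth neighbour is C6, the tertiary carbon of an isopropyl group, which bears two methyl groups and one hydrogen of its own. The reactant is an uncharged open chain with single bonds throughout. The step as drawn is `C[C:3](OO)([OH:9])[CH:6](C)C>>C[C:3](OO)=[O:9].C[CH2:6]C`.

The class of this step gathers steps that start from one molecule, drawn from two public data sets and recomputed at one level, in each of which, as here, a carbon-hydrogen bond forms, a carbon-carbon bond breaks, a hydrogen-oxygen bond breaks and a carbon-oxygen single bond becomes a double bond. Of a structure only the changing bonds, and which of them have an atom in common, decide on membership; 10 non-hydrogen atoms is the largest member's size.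

Which hydrogen changes its partner? It is H9, the hydrogen on oxygen, and O9 and C3 stand between it and C6 in the drawing. H9-O9 breaks and C6-H9 forms.

What joins the two carbon skeletons? They meet at one bond, C6-C3. C6-C3 breaks, and one molecule gives two molecules.

What becomes of the bond between C3 and its hydroxyl oxygen? C3-O9 rises to a double bond.

Which atoms make up the ring at the saddle point? C3, O9, H9 and C6 are the reacting atoms, and at the saddle point they form a ring of four atoms.

What is new in the products? One is peracetic acid, `C[C:3](=[O:9])OO`, whose C3 now bears O9 as a carbonyl oxygen beside its methyl and hydroperoxy groups. The other is propane, `C[CH2:6]C`, whose C6 bears the former H9 in the place of C3.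

Both barriers count from the minimum at the reactant end of the path, at B3LYP-D3(BJ)/def2-SVP, with geometries and harmonic frequencies of that level, as an ideal gas at 298.15 K and 1 atm; in this class one molecule passes through the saddle point. Zero-point energy, thermal enthalpy and entropy all change on the way up; the first two changes, and minus the temperature times the third, make the electronic barrier a free energy of activation. In free energy the barrier of this step reads 68.5 kcal/mol, in electronic energy 73.4 kcal/mol: they differ by the correction, -4.9 kcal/mol. -0.3 kcal/mol is the entropy term by itself: translation and nearly all rotation of the single molecule carry through to the saddle point unchanged. -5.2 kcal/mol is the median correction over 191 of the class's steps, and -6.4 kcal/mol to -3.9 kcal/mol holds four in five of them; the step told here lies inside that range. To estimate a further step of this class, take 5.2 kcal/mol off its electronic barrier and expect to be within 1.3 kcal/mol, as for at least four in five counted steps. Checked on this step itself: 68.2 kcal/mol from the rule, 68.5 kcal/mol from the calculation, a distance of 0.3 kcal/mol, inside the margin.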